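The problem as it is set. Given the reaction `[H]/N=[C:2](\[OH:5])[CH3:3].[N:9]#[N:8]>>[H]/[N:8]=[N:9]\[CH3:3].N=[C:2]=[O:5]`, how high is the barrier, and how long are N8-H5, C3-N9, H5-O5 and C3-C2 at the transition state? The convention for the answer is fixed. Unless something else is named, an energy here is an electronic energy at B3LYP-D3/TZVP in the gas phase, and a barrier is counted from the separate reactants, each as the data set optimised it on its own. The energies are the RGD1 data set's own, at B3LYP-D3/TZVP; the set assigned the saddle point to this reaction with a trained classifier and reports no path followed from it at a DFT level; bond orders and charges are ours, at B3LYP-D3(BJ)/def2-SVP on the data set's geometries.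

I read the structures. One reactant is `[H]/N=[C:2](/[CH3:3])[OH:5]`. Its carbon C2 carries a methyl group, C3, and a hydroxyl group, O5 with H5. The other reactant is `N#N`, two nitrogen atoms joined by a triple bond. The products are `[H]/N=N\C` and `N=C=O`.

I list the bonds. N8-H5 forms. C3-N9 forms. H5-O5 breaks. C3-C2 breaks. In the drawing C2-O5 rises to a double bond, and N9-N8 drops from a triple to a double bond. I count the reacting atoms: C2, C3, N9, N8, H5, O5. That makes a ring of six atoms at the transition state. Two groups change hands, a methyl group and a hydrogen atom. I commit to that and go on.

What would one say about the height without a computer? The forecaster reasoned that nothing in the reactants is prepared for this step. It reasoned that the dinitrogen partner has no polarity and a very strong triple bond. The forecaster argued that moving an alkyl group costs much more than moving a hydrogen, so that the methyl transfer should be what makes the barrier. The barrier was expected to lie beyond what thermal chemistry can supply.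

For this case the calculation gives a 112.6 kcal/mol barrier in electronic energy at B3LYP-D3/TZVP in the gas phase (above the separate reactants, each as the data set optimised it on its own). On the height: the blind forecast of 78.0 kcal/mol for the barrier in electronic energy at B3LYP-D3/TZVP in the gas phase (above the separate reactants, each as the data set optimised it on its own) came out 34.6 kcal/mol too low.

I want both sides of the hill. Between the two sides the calculation gives a reaction energy of 58.6 kcal/mol in electronic energy at B3LYP-D3/TZVP in the gas phase (between the molecules of the two sides, each as the data set optimised it on its own). For the way back it gives a 54.0 kcal/mol reverse barrier in electronic energy at B3LYP-D3/TZVP in the gas phase (above the separate products, each as the data set optimised it on its own).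

Now the geometry. Where does the methyl carbon sit? The forecaster pictured C3 roughly in the middle between its old and its new partner, with both bonds expected to be long and weak. It thought that the breaking bond to C2 should be stretched, and that the forming bond to N9 should be slightly the longer of the two.

The calculated saddle point shows 1.13 Å for N8-H5 and 2.15 Å for C3-N9 and 1.38 Å for H5-O5 and 2.32 Å for C3-C2 at the transition state. On the forming bond of the methyl carbon: the forecast of 2.15 Å for C3-N9 came out exactly right, which counts as a hit. On its breaking bond: the forecast of 2.10 Å for C3-C2 came out 0.22 Å too short.

How far has each bond come? I need a measure for that. By bond order is meant the Wiberg bond order in the IAO basis, by charge the IAO charge, at B3LYP-D3(BJ)/def2-SVP on the data set's geometries. On the methyl carbon's two bonds: C3-C2 has made 69% of its change in bond order at the transition state, and C3-N9 has made 45% of its change in bond order. On the hydrogen's two bonds: H5-O5 has made 69% of its change in bond order, and N8-H5 has made 69% of its change in bond order. On the two forming bonds: the bond order of N8-H5 at the transition state, 0.61, is larger than that of C3-N9, 0.47. On the two breaking bonds: the bond order of H5-O5 at the transition state, 0.26, and that of C3-C2, 0.31, are about the same. Over all four: the four forming and breaking bonds have made 63% of their change in bond order on average at the transition state. On where the saddle point stands: this is a late transition state.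

Two bonds of the ring remain. The calculation gives a bond order of 1.58 for C2-O5 at the transition state and a bond order of 2.42 for N9-N8.

I have what was asked.

In short: a barrier of 112.6 kcal/mol in electronic energy at B3LYP-D3/TZVP in the gas phase (above the separate reactants, each as the data set optimised it on its own); N8-H5 at 1.13 Å and C3-N9 at 2.15 Å and H5-O5 at 1.38 Å and C3-C2 at 2.32 Å at the transition state.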